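The reactant end of the path is a complex of two partners, `COC(=O)CC[N:9](C)C` and `N#C[CH2:7][Br:3]`. In the amine, N9 carries two methyl groups and a two-carbon chain that ends in a methyl ester group, which gives N9 three carbon neighbours. In the bromide, C7 is a methylene carbon that carries a cyano group and Br3, and Br3 has C7 as its one neighbour. Neither molecule bears a formal charge, and N9 holds no bond to C7 on this side of the arrow. The reaction as drawn is `COC(=O)CC[N:9](C)C.N#C[CH2:7][Br:3]>>COC(=O)CC[N+:9](C)(C)[CH2:7]C#N.[Br-:3]`. The step drawn here, read from left to right, is a Menshutkin reaction (an amine with an alkyl halide). Two bonds change: N9-C7 forms and C7-Br3 breaks. On the right of the arrow N9 has four carbon neighbours and a formal positive charge, and Br3 stands alone as the anion `[Br-:3]`. C7 keeps its two hydrogen atoms and the cyano group and takes nitrogen in place of bromine. The ester group and the cyano group are drawn the same on both sides, and no bond of theirs stands among those that change. Three atoms carry the change: N9, C7 and Br3. The net charge is zero on both sides of the arrow.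

Along the path, barriers are counted from the complex of the two partners; unless something else is named they are given in electronic energy, in a conductor-like polarizable continuum model of acetonitrile, at B3LYP-D3(BJ)/ma-def2-SVP (with p functions on hydrogen); the geometries were optimised in that medium too. For the bonds, the charges are IAO charges and the bond orders are of Wiberg's kind, in the IAO basis. Near the reactant end of the stretch, the pair to look at is N9-C7, with C7-Br3 beside it. At 5% of the stretch of the path in which the bonds change the electronic energy at B3LYP-D3(BJ)/ma-def2-SVP (with p functions on hydrogen) in a conductor-like polarizable continuum model of acetonitrile is 2.5 kcal/mol above the complex of the two partners, with N9-C7 at 2.58 Å (bond order 0.07), C7-Br3 at 2.09 Å (0.85). Where along the way does the transition state lie? The transition state lies at 39% of the stretch of the path in which the bonds change. How far have the two bonds changed at the transition state, in bond order? The two forming and breaking bonds have made 38% of their change in bond order at the transition state, on average: by that measure (under 40% early, over 60% late) it is early; where it lies on the way, in per cent of the stretch, is another measure. How high does the transition state stand? The calculation finds a barrier of 7.7 kcal/mol in electronic energy above the complex of the two partners at B3LYP-D3(BJ)/ma-def2-SVP (with p functions on hydrogen) in a conductor-like polarizable continuum model of acetonitrile. Beside this stands a barrier of 14.4 kcal/mol in electronic energy above the complex of the two partners at ωB97M-V/def2-TZVP//B3LYP-D3(BJ)/ma-def2-SVP (with p functions on hydrogen) in a conductor-like polarizable continuum model of acetonitrile.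

Beyond the transition state the bonds to look at are again N9-C7 and C7-Br3. At 73% of the stretch of the path in which the bonds change the electronic energy at B3LYP-D3(BJ)/ma-def2-SVP (with p functions on hydrogen) in a conductor-like polarizable continuum model of acetonitrile is 1.3 kcal/mol below the complex of the two partners, with N9-C7 at 1.89 Å (bond order 0.65), C7-Br3 at 2.70 Å (0.17). At 73% of that stretch the path is not yet at its end: the energy there lies 22.9 kcal/mol above the minimum at the product end of the path. The calculation gives a reaction energy in electronic energy between the minima at the two ends of the path at B3LYP-D3(BJ)/ma-def2-SVP (with p functions on hydrogen) in a conductor-like polarizable continuum model of acetonitrile that comes to -24.2 kcal/mol.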